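`COc1ccc([C@@H:7]2[CH:8]=[CH:4][O:5]2)cc1`

The bonds to be made and broken are read from the labels on O5, C4, C8 and C7 in the reaction `COc1ccc([C@@H:7]2[CH:8]=[CH:4][O:5]2)cc1>>COc1ccc(/[CH:7]=[CH:8]/[CH:4]=[O:5])cc1`. The step drawn here, read from left to right, is a four-electron ring opening of a 2H-oxete. The reactant is a four-membered ring of one oxygen and three carbons, running O5, C4, C8, C7 and closing back to O5. C7 is the one saturated ring atom: it is a stereocentre, and it carries one hydrogen and a para-methoxyphenyl group. C4 and C8 are joined by the ring's double bond, and each of them carries one hydrogen. O5 is bonded to C4 and C7 and bears no substituent. No atom of the molecule carries a formal charge. The para-methoxyphenyl group is the same on both sides of the arrow, and none of its bonds appears among those that change. Reactant and product are isomers, with no atom added or removed. Four bonds change between the labelled atoms. O5-C7 breaks, and the four-membered ring is lost with it. O5-C4 rises to a double bond. C8-C7 rises to a double bond. C4-C8 drops to a single bond. The product is an open chain with a carbonyl group at its end: C4 now bears one hydrogen and a double bond to O5. The new C7-C8 double bond is drawn trans, with the para-methoxyphenyl group on C7 and the carbonyl carbon C4 on C8. The product has no stereocentre. Counted from the reactant at its lowest located minimum: electronic energies, gas phase, geometries from B3LYP-D3(BJ)/def2-SVP throughout. From B3LYP-D3(BJ)/def2-SVP to B3LYP-D3(BJ)/def2-TZVP this step's barrier goes from 14.3 kcal/mol to 12.2 kcal/mol: by -2.1 kcal/mol. Of its class 206 steps are computed alike: for them that move has a median of -1.8 kcal/mol, and eight of ten lie between -2.4 kcal/mol and -1.3 kcal/mol: this step lies inside that span. The barrier at B3LYP-D3(BJ)/def2-SVP with the class's median added came within 0.6 kcal/mol of the barrier at B3LYP-D3(BJ)/def2-TZVP in eight of ten or more of these steps: allow for as much on a next step of the class. Tried on this step: 12.5 kcal/mol expected, 12.2 kcal/mol found at B3LYP-D3(BJ)/def2-TZVP: off by 0.3 kcal/mol, inside the allowance.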